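The reaction in front of me: `C[n:2]1[n:5][n:1][c:8](-c2ccccc2C2OCCO2)[n:4]1>>C[N-:2][N+:4]#[C:8]c1ccccc1C1OCCO1.[N:5]#[N:1]`.

As drawn, from left to right, this step is a loss of dinitrogen from a 2,5-disubstituted tetrazole to a nitrile imine.

The forecaster reasoned that the ring's delocalization would have to be broken before either fragment was stabilised. That was its first thought on seeing the structures. It thought the charge-separated nitrile imine would be a high-energy species too. The forecaster inferred a barrier from those two costs.

Now I read the drawing myself. The ring has five atoms. Four of them are nitrogen and one is carbon. N2 carries the methyl group. C8 carries the benzene ring, and that ring carries a cyclic acetal on the neighbouring position. C8-N1 breaks. N2-N5 breaks. N5 and N1 leave as dinitrogen. N2, N4 and C8 stay behind as the chain of the other product. That fixes which two bonds I have to watch.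

Back to the forecaster and those two bonds. The forecaster reasoned that both would be strongly stretched at the transition state. The forecaster reasoned that N2-N5, as the weaker bond, would be somewhat shorter than C8-N1 there, but that reason is mistaken, since a weaker bond is usually expected to stretch further. It guessed a distance for each. One question remained, the position of the saddle along the path. The forecaster reasoned that the energy would climb toward the products and that the transition state would take up much of that change. The forecaster judged the transition state to be central.

That is everything on the expectation side. I turn to the calculation and take one item at a time.

The level is ωB97M-V/def2-TZVP//B3LYP-D3(BJ)/def2-SVP in the gas phase and the energies are given in electronic energy, unless something else is named; a barrier is counted from the minimum at the reactant end of the path.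

I begin with the energy of the whole step. The calculation arrives at a reaction energy of 23.8 kcal/mol in electronic energy between the minima at the two ends of the path at ωB97M-V/def2-TZVP//B3LYP-D3(BJ)/def2-SVP in the gas phase.

Now the climb itself, level by level.

With the saddle point and the minima on both sides kept as optimised at B3LYP-D3(BJ)/def2-SVP, the barrier in electronic energy above the minimum at the reactant end of the path in the gas phase comes to 42.5 kcal/mol at B3LYP-D3(BJ)/def2-SVP, 41.4 kcal/mol at B3LYP/6-31G(d), 38.8 kcal/mol at B3LYP-D3(BJ)/def2-TZVP, 50.6 kcal/mol at ωB97X-D/def2-TZVP and 50.4 kcal/mol at ωB97M-V/def2-TZVP.

The blind forecast of 41.0 kcal/mol for the barrier in electronic energy above the minimum at the reactant end of the path at ωB97M-V/def2-TZVP//B3LYP-D3(BJ)/def2-SVP in the gas phase came out 9.4 kcal/mol too low.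

Next I go to the geometry and take the carbon-nitrogen bond. The optimised structure has a C8-N1 distance of 1.36 Å at the reactant end of the path and a C8-N1 distance of 1.82 Å at the transition state.

The forecast of 2.10 Å for C8-N1 came out 0.28 Å too long.

I move across the ring to the nitrogen-nitrogen bond. Here the computed structure has an N2-N5 distance of 1.33 Å at the reactant end of the path and an N2-N5 distance of 2.13 Å at the transition state.

The forecast of 2.00 Å for N2-N5 came out 0.13 Å too short, which counts as a hit. But the guess that N2-N5 would be shorter than C8-N1 at the transition state does not hold.

Distances alone leave the electrons out, so I go to the bonding.

The bond orders are of Wiberg's kind, in the IAO basis and the charges are IAO charges, at B3LYP-D3(BJ)/def2-SVP.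

The saddle point carries a C8-N1 bond order of 0.51 at the transition state and an N2-N5 bond order of 0.34. The two bonds of the departing and remaining fragments stand at a C8-N4 bond order of 1.86 and an N5-N1 bond order of 2.51.

I check the charges next, atom by atom. N2 carries 0.15 e on N2 at the reactant end of the path and -0.17 e on N2 at the transition state. N1 carries -0.22 e on N1 at the reactant end of the path and -0.07 e on N1 at the transition state.

How far have the two breaking bonds come?

C8-N1 has covered 62% of the way to its product bond order.

N2-N5 has covered 74% of the way to its product bond order.

The two breaking bonds have made 68% of their change in bond order on average.

I also note a synchronicity of 0.91 at the transition state.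

The blind forecast that the transition state would be central does not hold: this is a late transition state.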